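Consider the pyrone `O=c1o[cH:9][c:6](C(F)(F)F)[cH:1][cH:8]1` and the alkyne `COB(OC)[C:2]#[CH:4]`. On the pyrone, the trifluoromethyl group sits on C6. Two ring carbons are to take up the alkyne: C9, which bears one hydrogen and is bonded to the ring oxygen and to C6, and C8, which bears one hydrogen and is bonded to the carbonyl carbon of the ring and to C1. The trifluoromethyl group thus stands directly beside C9, while C1 lies between C6 and C8. On the alkyne, C2 carries the dimethoxyboryl group and C4 carries a hydrogen. The product is `COB(OC)[C:2]1=[CH:4][C@@H:8]2C(=O)O[C@H:9]1[C:6](C(F)(F)F)=[CH:1]2`. Two bonds form, C8-C4 and C9-C2. As drawn, C1-C6 rises to a double bond, C8-C1 and C6-C9 drop to single bonds, and C4-C2 drops from a triple to a double bond. The ring oxygen and the carbonyl carbon stay in place as a bridge between C9 and C8, the boron stays on C2, and the trifluoromethyl group stays on C6.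

The step drawn here, read from left to right, is a Diels-Alder reaction of a 2-pyrone with an alkyne.

Energies and bond orders enter from here on, each on a fixed footing. What follows is electronic energy at B3LYP-D3(BJ)/def2-SVP in the gas phase wherever nothing else is named, with each barrier counted from the complex of the two partners. The bond orders are of Wiberg's kind, in the IAO basis. Along the path the bonds change in one stage.

How high is the barrier of this step? The calculation gives a barrier in electronic energy above the complex of the two partners at B3LYP-D3(BJ)/def2-SVP in the gas phase that comes to 24.7 kcal/mol. Beside it stands a barrier in electronic energy above the complex of the two partners at ωB97M-V/def2-TZVP//B3LYP-D3(BJ)/def2-SVP in the gas phase that comes to 27.0 kcal/mol.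

How far have the bond changes come at the transition state? Judged by how far the bond changes have come at the transition state, 38% on average (under 40% early, over 60% late), the transition state is early; the per cent of the stretch says where it lies on the way, which is another measure.

Where on the path does that transition state lie? The transition state lies at 44% of the stretch of the path in which the bonds change.

What separates C8 from C4, and C9 from C2, at that position, and what energy does the structure carry there? At 44% of the stretch of the path in which the bonds change the electronic energy at B3LYP-D3(BJ)/def2-SVP in the gas phase is 24.7 kcal/mol above the complex of the two partners, with C8-C4 at 2.07 Å (bond order 0.42), C9-C2 at 2.27 Å (0.32).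

What distances and bond orders do C8-C4 and C9-C2 reach at the close of that stretch? At 100% of that stretch the energy is -10.4 kcal/mol, with C8-C4 at 1.57 Å (bond order 0.95), C9-C2 at 1.59 Å (0.91).

At 100% of that stretch the path is not yet at its end: the energy there lies 14.7 kcal/mol above the minimum at the product end of the path. The step as a whole shows a -25.1 kcal/mol reaction energy in electronic energy between the minima at the two ends of the path at B3LYP-D3(BJ)/def2-SVP in the gas phase.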